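`O=[c:5]1[o:9][c:1](-c2cccc(-c3ccc(Cl)cc3)c2)[n:2][s:4]1`

The bonds to look at are C1-O9 and S4-C5, in this reaction: `O=[c:5]1[o:9][c:1](-c2cccc(-c3ccc(Cl)cc3)c2)[n:2][s:4]1>>O=[C:5]=[O:9].Clc1ccc(-c2cccc([C:1]#[N+:2][S-:4])c2)cc1`. The step drawn here, read from left to right, is a loss of carbon dioxide from a 1,3,4-oxathiazol-2-one to a nitrile sulfide. On the left stands one molecule, `O=[c:5]1[o:9][c:1](-c2cccc(-c3ccc(Cl)cc3)c2)[n:2][s:4]1`, built on a five-membered ring. Its ring atoms run C1, N2, S4, C5, O9 and back to C1. C5 is a carbonyl carbon: besides S4 and O9 it carries an oxygen outside the ring. C1 carries a phenyl ring. That phenyl ring bears a second phenyl ring at the position meta to C1, and the second ring has a chlorine para to the link between the two rings. N2, S4 and O9 carry no substituent. On the right stand two molecules: carbon dioxide, `O=[C:5]=[O:9]`, and the nitrile sulfide, `[S-:4][N+:2]#[C:1]c1cccc(-c2ccc(Cl)cc2)c1`. C1-O9 breaks, and S4-C5 breaks. Those two cuts open the ring in two places and free a piece of three atoms: C5, its carbonyl oxygen and O9. C5-O9 rises to a double bond, which gives the linear carbon dioxide with C5 in the middle. The other piece is an open chain of C1, N2 and S4 on the aryl group. C1-N2 is drawn as a triple bond there, N2 has a formal positive charge, and S4, at the end of the chain, has a formal negative charge. The product side shows no link between two atoms that were unlinked on the left. Both levels are run on one set of geometries, from B3LYP-D3(BJ)/def2-SVP; all energies are electronic energies in the gas phase; reaction energies are differences between the separate, relaxed molecules of the two sides. For this step the calculation gives a reaction energy of 14.8 kcal/mol at B3LYP-D3(BJ)/def2-SVP and of 22.1 kcal/mol at ωB97M-V/def2-TZVP; the shift is +7.3 kcal/mol. Over 261 counted steps of this class, shifts run from +6.1 kcal/mol to +9.0 kcal/mol in eight cases of ten, with a median of +7.5 kcal/mol; this step, one of those counted, lies inside that span. With a further step of this class in hand, add 7.5 kcal/mol to its reaction energy at B3LYP-D3(BJ)/def2-SVP to estimate the one at ωB97M-V/def2-TZVP, give or take 1.5 kcal/mol (how far that span reaches from its median); that margin is on the change of level alone. Applied to this step, the rule turns 14.8 kcal/mol into 22.3 kcal/mol (plus 7.5 kcal/mol); the calculation at ωB97M-V/def2-TZVP has 22.1 kcal/mol, 0.2 kcal/mol away, inside the margin.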